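The question is which bonds change, and how high the barrier is, in the step `Fc1ccccc1[C@H:7]1[CH2:8][C@H:5]2[CH:9]=[CH:3][C@@H:1]1[CH:2]=[CH:10]2>>Fc1ccccc1[CH:7]=[CH2:8].[cH:5]1[cH:9][cH:3][cH:1][cH:2][cH:10]1`.

The fluorophenyl group sits on C7, and its fluorine stands on the aryl ring next to the carbon attached to C7. C7 also bears one hydrogen. Its neighbour C8 is a methylene group with no substituent. C7 and C8 make up the saturated bridge of a bicyclic skeleton: C7 is bonded to the bridgehead C1, and C8 is bonded to the bridgehead C5. Each bridgehead carries one hydrogen. Two further bridges link C1 and C5, each of two carbons: C3 and C9 on one side, C2 and C10 on the other. C9-C3 and C2-C10 are the two double bonds of the reactant, and these four carbons carry hydrogens alone.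

Read apart from the saturated bridge, the carbons C1, C2, C10, C5, C9 and C3 form a six-membered ring with two double bonds. That ring is the skeleton of the product on the right of the arrow, `c1ccccc1`. The saturated bridge leaves with its fluorophenyl group as `C=Cc1ccccc1F`.

Two bonds break, and no bond forms. C5-C8 breaks, and C1-C7 breaks. The two differ as drawn: C1-C7 ends at the substituted carbon, C5-C8 at the methylene carbon. C7-C8 rises to a double bond, which makes a vinyl group on the aryl ring. The carbon-fluorine bond stays as it is.

Energies are electronic, at B3LYP-D3(BJ)/def2-SVP; the barrier is counted from the minimum at the reactant end of the path; each number in a solvent rests on single points at the gas-phase geometries and is set against the gas phase; 0.5 kcal/mol or less counts as about the same. The calculation finds a barrier of 23.2 kcal/mol in the gas phase. In the conductor-like model acetonitrile lowers the barrier by 0.6 kcal/mol and toluene lowers it by 0.3 kcal/mol: the second counts as about the same as in the gas phase. In SMD acetonitrile lowers the barrier by 0.5 kcal/mol and toluene lowers it by 0.1 kcal/mol: both count as about the same as in the gas phase. The conductor-like model and SMD lie within 0.5 kcal/mol of each other in the barrier, for each solvent. Charges are IAO charges. The labelled atoms are the bridgeheads C1 and C5, C7 and C8 of the saturated bridge, and C2, C3, C9 and C10 of the other two bridges; at them C5-C8 and C1-C7 break, C7-C8 rises to a double bond, and C5-C9, C5-C10, C3-C1, C1-C2, C9-C3 and C2-C10 become the ring bonds of the six-membered product ring. Signs aside, the labelled atoms bear about as much charge at the transition state as at the reactant end of the path. Take 100 steps computed alike whose labelled atoms bear about as much charge, signs aside, at the transition state: acetonitrile in the conductor-like model lowers the barrier in 51 of them, leaves it about the same in 33 and raises it in 16; this step is among the 51 with the lower barrier; in SMD acetonitrile leaves this step's barrier about the same. With the geometries unchanged, a better level, ωB97M-V/def2-TZVP, gives this step a gas-phase barrier of 31.5 kcal/mol.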